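`O=C(C(F)(F)F)/[CH:9]=[CH:8]\[CH2:7][O:4][C:1](C(F)(F)F)=[NH:6]`

A: Start with the groups. A trifluoroacetyl group sits on C9 and a trifluoromethyl group on C1, while C7 is a methylene end joined to O4, and N6 is the imine nitrogen on C1. The step as drawn is `O=C(C(F)(F)F)/[CH:9]=[CH:8]\[CH2:7][O:4][C:1](C(F)(F)F)=[NH:6]>>O=C(C(F)(F)F)[C@H:9]([NH:6][C:1](C(F)(F)F)=[O:4])[CH:8]=[CH2:7]`.

B: Which bonds change?

A: N6-C9 forms and O4-C7 breaks. C1-O4 rises to a double bond and N6-C1 drops to a single bond. In the same step C7-C8 rises to a double bond and C8-C9 drops to a single bond. The step drawn here, read from left to right, is a [3,3]-sigmatropic rearrangement of an allylic imidate to an amide (the Overman type).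

B: What would one expect from these structures alone?

A: The forecaster reasoned that the trifluoromethyl group on C1 would make the carbon-oxygen bond of the imidate eager to become a carbonyl. It expected that pull to loosen O4-C7. The forecaster thought that the trifluoroacetyl group would stabilise negative character at C9. It concluded that O4-C7 would change before N6-C9. The forecaster assumed a single transition state, so the path should run in one stage. It judged that this transition state would be central. The forecaster argued that the cis alkene would put the trifluoroacetyl group pseudo-axial in the chair and add to the barrier it guessed.

B: Then let us walk the path. What are the conventions?

A: The level is B3LYP-D3(BJ)/def2-SVP in the gas phase, the energies are given in electronic energy and a barrier is counted from the minimum at the reactant end of the path, unless something else is named. The bond orders are of Wiberg's kind, in the IAO basis.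

B: Fine. What do N6-C9 and O4-C7 look like on the climb?

A: 26% into the stretch of the path in which the bonds change, the electronic energy at B3LYP-D3(BJ)/def2-SVP in the gas phase stands at 31.2 kcal/mol above the minimum at the reactant end of the path; N6-C9 is 2.32 Å long (bond order 0.13), O4-C7 is 1.78 Å long (0.62).

B: Where does the transition state lie?

A: The transition state comes at 46% of the stretch of the path in which the bonds change. The blind forecast that the transition state would be central holds: the two forming and breaking bonds have made 47% of their change in bond order at the transition state, on average: by that measure (under 40% early, over 60% late) it is central; where it lies on the way, in per cent of the stretch, is another measure.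

B: How high is it?

A: The calculation gives a barrier of 42.6 kcal/mol in electronic energy above the minimum at the reactant end of the path at ωB97M-V/def2-TZVP//B3LYP-D3(BJ)/def2-SVP in the gas phase. Beside it stands a barrier of 35.7 kcal/mol in electronic energy above the minimum at the reactant end of the path at B3LYP-D3(BJ)/def2-SVP in the gas phase. The blind forecast of 29.0 kcal/mol for the barrier in electronic energy above the minimum at the reactant end of the path at B3LYP-D3(BJ)/def2-SVP in the gas phase proved 6.7 kcal/mol too low.

B: Do the two bonds change together or one after the other?

A: The blind forecast that O4-C7 would change before N6-C9 along the path holds: along the path O4-C7 changes before N6-C9. O4-C7 reaches half of its change at 38% of the stretch of the path in which the bonds change, and N6-C9 reaches half of its change at 58% of that stretch.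

B: How many stages does the path have?

A: The blind forecast that the path would run in one stage holds: the path runs in one stage. At the transition state the reacting atoms form a ring of six atoms, in the chair shape.

B: And N6-C9 and O4-C7 at the far side of the stretch?

A: 99% into the stretch of the path in which the bonds change, the electronic energy at B3LYP-D3(BJ)/def2-SVP in the gas phase stands at 12.6 kcal/mol above the minimum at the reactant end of the path; N6-C9 is 1.54 Å long (bond order 0.89), O4-C7 is 2.43 Å long (0.04). From the point at 99% of that stretch the energy has 18.9 kcal/mol yet to fall to the minimum at the product end of the path. The step has a reaction energy that comes to -6.3 kcal/mol in electronic energy between the minima at the two ends of the path at B3LYP-D3(BJ)/def2-SVP in the gas phase.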